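`CC(=O)O/[CH:2]=[CH:1]\[O:4][CH2:8]/[CH:5]=[CH:9]/C>>CC(=O)O[C@@H:2]([C@H:9](C)[CH:5]=[CH2:8])[CH:1]=[O:4]`

`C/[CH:9]=[CH:5]/[CH2:8][O:4]/[CH:1]=[CH:2]\C1CC1>>C[C@H:9]([CH:5]=[CH2:8])[C@H:2](C1CC1)[CH:1]=[O:4]`

As drawn, from left to right, either reaction is a Claisen-type [3,3]-sigmatropic rearrangement of an allyl vinyl or allyl aryl ether, sulfide or amine.

The single change between the two structures stands on C2: the acetoxy member carries an acetoxy group there, bound through its ester oxygen, and the cyclopropyl member carries a cyclopropyl group, bound through a ring carbon. The rest of the two reactants is drawn alike. Each reactant is an ether with O4 as its oxygen. On one side, O4 holds C1, which is double-bonded to C2. On the other side, O4 holds the methylene carbon C8, which is joined to C5; C5 is double-bonded to C9, and C9 bears a methyl group. In the reaction of each member, C2-C9 forms and O4-C8 breaks. In the same step, C1-O4 rises to a double bond, C8-C5 rises to a double bond, C2-C1 drops to a single bond and C5-C9 drops to a single bond. The atom that bears the varied group is one end of the new carbon-carbon bond. Each product is an aldehyde, with C1 as its carbonyl carbon and O4 as its oxygen. In it, C2 holds C1, the varied group and C9, while C9 holds the methyl group and a vinyl group made up of C5 and C8.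

All barriers here are electronic energies in the gas phase; the zero of both barriers is the reactant at its lowest located minimum; both levels use one set of geometries, optimised at B3LYP-D3(BJ)/def2-SVP; at 1.0 kcal/mol or less a gap counts as too close to call. The acetoxy member comes to a barrier of 30.3 kcal/mol at B3LYP/def2-SVP, the cyclopropyl member to one of 33.5 kcal/mol; between the two lies a gap of 3.2 kcal/mol, the acetoxy member being the lower. For the acetoxy member the barrier at B3LYP-D3(BJ)/def2-SVP is 27.3 kcal/mol, for the cyclopropyl member it is 29.0 kcal/mol; the gap is 1.7 kcal/mol, and the lower barrier is the acetoxy member's. The barriers move by -3.0 kcal/mol for the acetoxy member and by -4.5 kcal/mol for the cyclopropyl member between B3LYP/def2-SVP and B3LYP-D3(BJ)/def2-SVP: the gap (the cyclopropyl member's barrier less the acetoxy member's) goes from +3.2 kcal/mol to +1.7 kcal/mol and so moves by 1.5 kcal/mol. Across 1,500 counted pairs of 1,538 reactions in this class, barriers move by 3.3 kcal/mol in the median, gaps by 0.5 kcal/mol, each taken without its sign; in eight of ten pairs the gap moves by 1.0 kcal/mol at most; 877 of the pairs have a gap that is called at B3LYP/def2-SVP: at B3LYP-D3(BJ)/def2-SVP the order is kept in 732 of these, turned round in none and too close to call in 145; this pair is among those counted. Should a further pair of this class come up, the gap at B3LYP-D3(BJ)/def2-SVP is usually found within 1.0 kcal/mol of the gap at B3LYP/def2-SVP; against a gap's 0.5 kcal/mol, a barrier's own median move is 3.3 kcal/mol: twice as much or more; how true either level is lies outside these numbers. This pair's own move of the gap, 1.5 kcal/mol, lies beyond the 1.0 kcal/mol that covers eight cases of ten; and the order stands: the lower barrier is the acetoxy member's at B3LYP/def2-SVP and at B3LYP-D3(BJ)/def2-SVP.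

How often such an estimate holds was counted on some computed cases of the class; for further cases it may hold less often.

The members are compared by their boat transition states, and the chair ones are left out.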